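`C[C:9]1(C)[CH:1]=[CH:8][CH:2]=[CH:5][S:7]1>>C[C:9](C)=[CH:1]/[CH:8]=[CH:2]\[CH:5]=[S:7]`

`C[C:9]1(C)[S:7][CH:5]=[CH:2][CH:8]=[C:1]1c1ccc(Br)cc1>>C[C:9](C)=[C:1](c1ccc(Br)cc1)/[CH:8]=[CH:2]\[CH:5]=[S:7]`

Taken from left to right as drawn, the one reaction is a six-electron ring opening of a 2H-thiopyran, in which the bond from sulfur to the saturated ring carbon breaks, to an open-chain thiocarbonyl compound with a cis middle double bond and so is the other.

The one change between the two structures stands on C1: the hydrogen member carries a hydrogen atom there, the 4-bromophenyl member a 4-bromophenyl group. On the left-hand side of each reaction stands a six-membered ring of five carbons and one sulfur, S7. C9 is its saturated carbon, bearing two methyl groups and joined to S7 and to C1, and the ring is drawn with two double bonds, C1-C8 and C2-C5. On the right-hand side of each reaction stands an open chain, with the two methyl groups on C9 at one end and S7 at the other.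

Reading across the arrow, S7-C9 breaks, and the ring is gone with it. Three double bonds are new on the right: C9-C1 rises to a double bond, C8-C2 rises to a double bond, and S7-C5 rises to a double bond, which makes the thiocarbonyl end of the chain. C1-C8 drops to a single bond, and C2-C5 drops to a single bond.

As for the place of the changed group, C1 is itself one of the atoms whose bonds change. On the left-hand side the group sits on that ring carbon, next to C9, one end of the bond that breaks. On the right-hand side it sits on C1 as a carbon of the double bond to C9.

Right-hand side less left-hand side, taken between the reactant and the product, each at its lowest located minimum: that is either member's reaction energy; the four numbers rest on the structures optimised at B3LYP-D3(BJ)/def2-SVP, on which the harmonic frequencies are computed at the same level; neither the level nor the medium changes: each number is a reaction energy at B3LYP-D3(BJ)/def2-SVP in the gas phase; two reaction energies within 1.0 kcal/mol of each other are too close to call; otherwise the more negative one is named as the lower; the conditions behind a free energy are an ideal gas at 1 atm for each molecule, and 298.15 K. Taken in electronic energy, the reaction energy is 10.9 kcal/mol in the hydrogen member's case and 15.7 kcal/mol in the 4-bromophenyl member's, so that the hydrogen member lies 4.8 kcal/mol lower. The reaction energies in free energy are 7.8 kcal/mol (the hydrogen member) and 12.8 kcal/mol (the 4-bromophenyl member): a difference of 5.0 kcal/mol, and the hydrogen member lies lower. The 4-bromophenyl member's reaction energy less the hydrogen member's equals the energy of an exchange on paper, in which the 4-bromophenyl member's reaction runs forwards and the hydrogen member's backwards. The shifts from electronic energy to free energy are -3.1 kcal/mol (the hydrogen member) and -2.9 kcal/mol (the 4-bromophenyl member); the difference was +4.8 kcal/mol and becomes +5.0 kcal/mol: a change of 0.2 kcal/mol. For this class the count runs over 222 pairs, which draw on 205 reactions: by size, reaction energies shift by 2.8 kcal/mol in the median and differences change by 0.3 kcal/mol; eight in ten differences change by no more than 0.6 kcal/mol; a lower member can be named in electronic energy in 181 pairs: in free energy the same member is lower in 171, the other in none, and the call is too close in 10; that count includes this pair. Given a further pair from this class, the difference in electronic energy serves as the estimate in free energy, to within 0.6 kcal/mol eight times out of ten; the ranking is kept in 171 of 181 ranked pairs; the 0.3 kcal/mol of a difference compares with 2.8 kcal/mol for a reaction energy on its own: at least double; the 0.6 kcal/mol reflects how the differences scatter, not how accurate the harmonic treatment is. For this pair the rule is off by 0.2 kcal/mol, a miss within the 0.6 kcal/mol that covers eight pairs in ten; and the hydrogen member keeps the lower reaction energy from electronic energy to free energy.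

How often such an estimate holds was counted on some computed cases of the class; for further cases it may hold less often.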